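What do the drawn structures show? In `N[C:4](=O)[C:2](=O)[CH2:8][OH:5]` the hydroxyl oxygen O5 sits on C8, C8 is bonded to the ketone carbon C2, and C2 is bonded to the amide carbon C4. The products are `O=[C:2]=[CH2:8]` and `N[C:4](=O)[OH:5]`. Between reactant and products C4-O5 forms, C4-C2 breaks and C8-O5 breaks. The reacting atoms make a ring of four atoms at the transition state.

What is changed? In the hydrogen member C8 carries two hydrogens. In the methyl member, `C[CH:8]([OH:5])[C:2](=O)[C:4](N)=O`, one of them is replaced by a methyl group, and the ketene product becomes `C[CH:8]=[C:2]=O`. The varied group stands directly on C8, an atom of the four-membered ring that gives up its bond to O5.

What would one expect from this alone? The forecaster reasoned that O5 would draw electron density away from C8 as their bond stretches. It reasoned that a methyl group on such a carbon should donate and should ease the departure of the oxygen. The forecaster thought the substituted ketene would also be stabilised, and that the transition state would feel part of that. It expected the methyl member to have the lower barrier, with an advantage that should stay limited because the charge at C8 was thought to stay limited as well.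

On conventions, energies are given in electronic energy at B3LYP-D3/TZVP in the gas phase, unless something else is named, and a barrier is counted from the reactant as the data set optimised it on its own. The energies are the RGD1 data set's own, at B3LYP-D3/TZVP; the set assigned each saddle point to its reaction with a trained classifier and reports no path followed from any of them at a DFT level; bond orders and charges are ours, at B3LYP-D3(BJ)/def2-SVP on the data set's geometries. As to which member it is: the blind forecast that the methyl member would have the lower barrier holds: the barrier in electronic energy at B3LYP-D3/TZVP in the gas phase (above the reactant as the data set optimised it on its own) for the methyl member, 82.4 kcal/mol, is lower than that for the hydrogen member, 86.5 kcal/mol. The blind forecast of 2.5 kcal/mol for the gap by which the methyl member would lie below the other, both barriers taken in electronic energy at B3LYP-D3/TZVP in the gas phase (above the reactant as the data set optimised it on its own), came out 1.6 kcal/mol too small, which counts as a hit.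

How do the two barriers stand side by side? In the calculation the barrier in electronic energy at B3LYP-D3/TZVP in the gas phase (above the reactant as the data set optimised it on its own) of the methyl member lies 4.1 kcal/mol below that of the hydrogen member.

Where does each step arrive in energy? For the two product sides, the reaction energy in electronic energy at B3LYP-D3/TZVP in the gas phase (between the molecules of the two sides, each as the data set optimised it on its own) for the methyl member, 18.0 kcal/mol, is higher than that for the hydrogen member, 13.2 kcal/mol. At this level, and counted from each member's own reactant, the forecaster's guess that the substituted ketene would be stabilised does not hold.

How far have the bonds come at each saddle point? Here bond orders are Wiberg bond orders in the IAO basis, at B3LYP-D3(BJ)/def2-SVP on the data set's geometries. Across the pair, the transition state is central in both members, and the mean share of their change in bond order that the three forming and breaking bonds have made at the transition state of the hydrogen member, 56%, and that at the transition state of the methyl member, 56%, are about the same. How evenly the bonds change is a separate matter: the synchronicity at the transition state of the hydrogen member, 0.89, is larger than that at the transition state of the methyl member, 0.80.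

The group stands on C8. The bond to ask about next is C8-O5. In the hydrogen member C8-O5 and C4-O5 are about equally far along at the transition state of the hydrogen member, and at the transition state of the hydrogen member, C8-O5 is further along than C4-C2. In the methyl member C8-O5 is further along than C2-C4 at the transition state of the methyl member. In length, C8-O5 at the transition state of the methyl member, 2.11 Å, is longer than that bond at the transition state of the hydrogen member, 2.01 Å.

What of the carbon-carbon bond that breaks? The optimised structures say that C2-C4 at the transition state of the methyl member, 1.71 Å, is shorter than C4-C2 at the transition state of the hydrogen member, 1.79 Å. Within the methyl member, at the transition state of the methyl member, C2-C4 is less advanced than C4-O5.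

And the new bond to the amide carbon? The hydrogen member has C4-O5 measuring 1.61 Å at the transition state of the hydrogen member, and the other saddle point has C4-O5 measuring 1.58 Å at the transition state of the methyl member.

Which distance at the transition state goes with the barrier in this pair?

In this pair the lower barrier in electronic energy at B3LYP-D3/TZVP in the gas phase goes with the longer C8-O5 distance at the transition state.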